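What could the forecaster see? Look at what lay on its desk: the drawn structures, the list of bonds that change, the name of the level of theory and the medium. It saw no number from the calculation, so you should picture someone with a drawing and nothing else. Here is the step as it was drawn: `[H]/N=C/[C:6](C)([O:8]N)[CH2:5][CH2:9]C>>[H]/N=C/[C:6](C)=[CH2:5].C[CH2:9][O:8]N`.

What can you read off that drawing? C6 carries a methyl group, the imine group, the aminooxy group through O8, and a chain that runs from C5 to C9 and ends in a methyl group. On the right you find two molecules. C9-O8 forms, C9-C5 breaks, O8-C6 breaks, and C6-C5 rises to a double bond. The reacting atoms C6, C5, C9 and O8 form a ring of four atoms at the transition state.

So how did the forecaster reason from there? The forecaster pictured a four-center shift in which the aminooxy group would move from C6 to C9. It reasoned that orbital symmetry would give such a shift no aid. The forecaster thought that the oxygen lone pair might help somewhat by bridging, and that conjugation of the imine with the new double bond might lend a little stabilization. The forecaster reasoned that breaking a carbon-carbon sigma bond and a carbon-oxygen bond in one cyclic step would cost more than those aids could repay.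

What about the geometry? The forecaster expected C9-C5 to be stretched, since carbon-carbon cleavage in such shifts should be advanced at the saddle point. The forecaster expected C9-O8 to be somewhat shorter but still long, since oxygen should bridge fairly symmetrically between C6 and C9. The forecaster reasoned that the bonds lost and gained should roughly balance, and it concluded that the transition state should be central.

Over to the calculation, then. How high is the climb? Unless something else is named, an energy here is an electronic energy at B3LYP-D3(BJ)/def2-SVP in the gas phase, and a barrier is counted from the minimum at the reactant end of the path. For this step the calculation arrives at a barrier of 87.5 kcal/mol in electronic energy above the minimum at the reactant end of the path at B3LYP-D3(BJ)/def2-SVP in the gas phase. The blind forecast of 66.0 kcal/mol for the barrier in electronic energy above the minimum at the reactant end of the path at B3LYP-D3(BJ)/def2-SVP in the gas phase came out 21.5 kcal/mol too low.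

Now take the bond that has to open. You start from a C9-C5 distance of 1.53 Å at the reactant end of the path, and the optimised saddle point shows a C9-C5 distance of 2.28 Å at the transition state. The forecast of 2.15 Å for C9-C5 came out 0.13 Å too short, which counts as a hit.

Turn next to the new bond at C9. The optimised structure has a C9-O8 distance of 2.14 Å, set beside a C9-O8 distance of 1.42 Å at the product end of the path. The blind forecast of 2.05 Å for C9-O8 at the transition state came out 0.09 Å too short, which counts as a hit.

The bond from O8 to C6 remains. There you find an O8-C6 distance of 1.44 Å at the reactant end of the path, and then an O8-C6 distance of 2.11 Å at the transition state.

How far has each bond come at the saddle point? Here by bond order is meant the Wiberg bond order in the IAO basis, by charge the IAO charge. The calculation has C9-O8 with a bond order of 0.39 at the transition state, C9-C5 with a bond order of 0.41 and O8-C6 with a bond order of 0.26. Alongside them stands C6-C5 with a bond order of 1.48. Put as progress, C9-O8 has covered 40% of the way to its product bond order, while C9-C5 has covered 60% of the way to its product bond order. O8-C6 has covered 72% of the way to its product bond order. The three forming and breaking bonds have made 57% of their change in bond order on average.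

And the charges on the atoms? At the carbon that O8 leaves, you read a charge of 0.22 e on C6 at the reactant end of the path and then a charge of 0.10 e on C6 at the transition state. The oxygen itself has a charge of -0.34 e on O8 at the reactant end of the path and then a charge of -0.37 e on O8 at the transition state.

What about the sequence? Along the path C9-O8 lags behind O8-C6, and the path runs in one stage.

That leaves the overall look of the saddle point. The blind forecast that the transition state would be central holds: this is a central transition state. B3LYP-D3(BJ)/def2-SVP puts this step's barrier too low: on the same geometries ωB97M-V/def2-TZVP gives 99.4 kcal/mol.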